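`C/[N:1]=[CH:6]/[O:7][CH:8]=O>>C[N:1]([CH:6]=[O:7])[CH:8]=O`

`COc1ccc([C:8](=O)[O:7]/[CH:6]=[N:1]/C)cc1>>COc1ccc([C:8](=O)[N:1](C)[CH:6]=[O:7])cc1`

Each of the two reactions drawn here, read from left to right, is a Mumm rearrangement.

One group separates the two reactants, and it stands on C8. The hydrogen member has a hydrogen there; the 4-methoxyphenyl member has a benzene ring, joined to C8 through one ring carbon and carrying a methoxy group on the ring carbon opposite that junction. The rest of the two molecules is drawn alike. A methyl group sits on N1, and N1 is double-bonded to C6. C6 carries one hydrogen and a single bond to O7. O7 is bonded to C8, a carbonyl carbon. In both reactions the N1-C8 bond forms and the O7-C8 bond breaks, while C6-O7 rises to a double bond and C6-N1 drops to a single bond. The varied group therefore sits directly on a reacting atom, one that exchanges O7 for N1 as its partner, and it stays attached to C8 from start to end. In the product of the hydrogen member, N1 bears the methyl group and two formyl groups, one built from C6 and O7, the other from C8. In the product of the 4-methoxyphenyl member, N1 bears the methyl group, the formyl group from C6 and O7, and the carbonyl group of C8 with its ring.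

Each structure is the one optimised in the gas phase, with the solvent model added by a single-point calculation; gaps of 1.0 kcal/mol or less are left uncalled; electronic energy and the level B3LYP-D3(BJ)/def2-SVP apply to every barrier here; either member's barrier starts from the reactant at its lowest located minimum. In the gas phase, the hydrogen member has a barrier of 22.8 kcal/mol and the 4-methoxyphenyl member one of 23.2 kcal/mol; with 0.4 kcal/mol between the two, the barriers are too close to call. In a conductor-like polarizable continuum model of acetonitrile the barrier is 21.0 kcal/mol for the hydrogen member and 22.7 kcal/mol for the 4-methoxyphenyl member; the gap is 1.7 kcal/mol, and the lower barrier is the hydrogen member's. With the change of medium the hydrogen member's barrier moves by -1.8 kcal/mol and the 4-methoxyphenyl member's by -0.5 kcal/mol; the gap between the two, counted as the 4-methoxyphenyl member's barrier less the hydrogen member's, changes from +0.4 kcal/mol to +1.7 kcal/mol, by 1.3 kcal/mol. Across 136 counted pairs of 109 reactions in this class, 0.7 kcal/mol is the median size of a barrier's move and 0.5 kcal/mol that of a gap's; eight of ten gaps move by 1.0 kcal/mol or less; the order that is called in the gas phase, in 70 pairs, stands in the conductor-like model of acetonitrile in 51, is turned round in none and is too close to call in 19; this pair is one of those counted. Turning to a further pair of the class, the gap in the conductor-like model of acetonitrile is estimated as the gap in the gas phase, plus or minus 1.0 kcal/mol in eight cases of ten; the barriers themselves move somewhat further: 0.7 kcal/mol in the median against 0.5 kcal/mol, less than twice as far; how true the continuum model is lies outside these numbers. Worked on this pair: a move of 1.3 kcal/mol, beyond the allowance of 1.0 kcal/mol; in the gas phase the two are too close to call; in the conductor-like model of acetonitrile the hydrogen member has the lower barrier.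

How often such an estimate holds was counted on some computed cases of the class; for further cases it may hold less often.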